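`CO[C:1]1=[N:6][C@@H:7](c2ccc(C#N)cc2)[CH2:9]1>>CO[C:1](/[N:6]=[CH:7]/c1ccc(C#N)cc1)=[CH2:9]`

`CO[C:1]1=[N:6][C@H:7](C2OCCO2)[CH2:9]1>>CO[C:1](/[N:6]=[CH:7]/C1OCCO1)=[CH2:9]`

The two reactions shown share their class: either one, taken from left to right as drawn, is a four-electron ring opening of a 1-azetine.

Both reactions start from a four-membered ring with a methoxy group, and their left-hand sides differ in one ring substituent. On the left-hand side of each, C1 carries the methoxy group and is double-bonded to N6; N6 is singly bonded to C7, C7 to C9, and C9 back to C1. The right-hand side of each is an open-chain molecule with the chain C9, C1, N6, C7. The C9-C7 bond breaks, and no bond forms between atoms that were unconnected. The C9-C1 bond rises to a double bond, and C9 becomes a terminal methylene. The N6-C7 bond rises to a double bond. The C1-N6 bond drops to a single bond. The one group that is changed stands on C7, an atom whose bonds change, and it is bonded to C7 on both sides. In the 4-cyanophenyl member it is a phenyl ring, joined to C7 at the ring carbon opposite the cyano group. In the 1,3-dioxolan-2-yl member it is a dioxolane ring, joined to C7 through the carbon between its two oxygen atoms.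

A difference of 1.0 kcal/mol or less is too close to call; above that, the lower reaction energy is the more negative or less positive one; right-hand side less left-hand side, taken between the reactant and the product, each at its lowest located minimum: that is either member's reaction energy; what is compared throughout is the electronic reaction energy in the gas phase; the same structures, those optimised at B3LYP-D3(BJ)/def2-SVP, are used at both levels.

The reaction energies at B3LYP-D3(BJ)/def2-SVP are -5.3 kcal/mol (the 4-cyanophenyl member) and 4.5 kcal/mol (the 1,3-dioxolan-2-yl member): the 4-cyanophenyl member is lower in reaction energy by 9.8 kcal/mol.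

Taken at ωB97M-V/def2-TZVP, the reaction energy is 2.0 kcal/mol in the 4-cyanophenyl member's case and 9.1 kcal/mol in the 1,3-dioxolan-2-yl member's, so that the 4-cyanophenyl member lies 7.1 kcal/mol lower.

The difference, the 1,3-dioxolan-2-yl member's reaction energy less the 4-cyanophenyl member's, is what a formal exchange would cost or give: the 1,3-dioxolan-2-yl member's reaction forwards together with the 4-cyanophenyl member's backwards.

From B3LYP-D3(BJ)/def2-SVP to ωB97M-V/def2-TZVP, +7.3 kcal/mol is the shift of the 4-cyanophenyl member's reaction energy and +4.6 kcal/mol that of the 1,3-dioxolan-2-yl member's; the difference reads +9.8 kcal/mol at B3LYP-D3(BJ)/def2-SVP and +7.1 kcal/mol at ωB97M-V/def2-TZVP and so changes by 2.7 kcal/mol.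

The count for this class covers 399 pairs built from 336 reactions: signs aside, the median is 5.2 kcal/mol for a reaction energy's shift and 0.8 kcal/mol for a difference's change, and 1.6 kcal/mol bounds the change in eight pairs out of ten; 308 pairs can be ranked at B3LYP-D3(BJ)/def2-SVP, and at ωB97M-V/def2-TZVP the ranking is unchanged in 261, reversed in none and lost, as too close, in 47; this pair was itself counted.

If a further pair from the class is to be judged, take the difference at ωB97M-V/def2-TZVP to be its value at B3LYP-D3(BJ)/def2-SVP: within 1.6 kcal/mol of that value eight times out of ten; the ranking is kept in 261 of 308 ranked pairs; the 0.8 kcal/mol of a difference compares with 5.2 kcal/mol for a reaction energy on its own: at least double; the 1.6 kcal/mol reflects how the differences scatter, not how accurate either level is.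

For this pair the rule is off by 2.7 kcal/mol, a miss outside the 1.6 kcal/mol that covers eight pairs in ten; at B3LYP-D3(BJ)/def2-SVP as at ωB97M-V/def2-TZVP, the lower reaction energy belongs to the 4-cyanophenyl member.

How often such an estimate holds was counted on some computed cases of the class; for further cases it may hold less often.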